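The bond to make and the bond to break stand in `O=[S@@:2](C1OCCO1)[O:4][CH2:1][CH:5]=[CH2:9]>>O=[S:2](C1OCCO1)([CH2:9][CH:5]=[CH2:1])=[O:4]`: C9-S2 forms and C1-O4 breaks. The step drawn here, read from left to right, is a [2,3] rearrangement of an allyl sulfinate to an allyl sulfone. The starting material is `[CH2:9]=[CH:5][CH2:1][O:4][S@@:2](=O)C1OCCO1`, and its sulfur, S2, is drawn as a stereocentre. S2 bears three groups: an unlabelled oxygen on a double bond, the singly bonded O4, and a ring carbon. That ring carbon stands between the two oxygens of a five-membered ring of three carbons and two oxygens. O4 carries the allyl chain through C1, a methylene carbon. C5 bears one hydrogen, and C9 is the terminal methylene, joined to C5 by the double bond. At the saddle point, the reacting atoms S2, O4, C1, C5 and C9 form a ring of five atoms. In the product, `[CH2:1]=[CH:5][CH2:9][S:2](=O)(=[O:4])C1OCCO1`, O4-S2 rises to a double bond, C5-C1 rises to a double bond, and C9-C5 drops to a single bond. S2 now bears two doubly bonded oxygens, the ring carbon and C9, and C1 is the terminal methylene. Both barriers are electronic energies in the gas phase, counted from the reactant at its lowest located minimum, on geometries from B3LYP-D3(BJ)/def2-SVP. The barrier of this step: 34.3 kcal/mol at B3LYP/def2-SVP; 34.2 kcal/mol at B3LYP-D3(BJ)/def2-SVP; the move, -0.1 kcal/mol. The median move among 98 steps of its class computed alike is -1.2 kcal/mol; between -2.2 kcal/mol and +0.3 kcal/mol fall eight of ten moves: this step lies inside that span. The steps scatter around the class's median move, -1.2 kcal/mol, by more than its size, so mind the allowance first; for a next step computed alike, put the B3LYP-D3(BJ)/def2-SVP barrier at the B3LYP/def2-SVP barrier plus the class's median, allowance 1.5 kcal/mol: for eight of ten or more of the counted steps the allowance was enough. With no median added, this step's two barriers, 34.3 kcal/mol and 34.2 kcal/mol, are 0.1 kcal/mol apart; the sum with the median is 33.1 kcal/mol, 1.1 kcal/mol the distance left: within the allowance; on this step the median added makes the miss larger, not smaller. This step is one of the 98 steps counted.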